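Two bonds to make, reading from `COC(=O)[C:8](C)=[N+:3]=[N-:7].COC[N:9]=[CH2:4]>>COC[N:9]1[N:7]=[N:3][C@:8](C)(C(=O)OC)[CH2:4]1`: C8-C4 and N7-N9. C8-N3 drops to a single bond, and C4-N9 drops to a single bond. As drawn, from left to right, this step is a 1,3-dipolar cycloaddition of a diazo compound to an imine. Partner A is `COC(=O)[C:8](C)=[N+:3]=[N-:7]`, which bears N3, N7 and C8, and partner B is `[CH2:4]=[N:9]COC`, which bears C4 and N9. C8 carries a methyl group and the ester group, C4 is a methylene end, and N9 carries the methoxymethyl group. The new ring has five atoms: N9, N7, N3, C8 and C4.

Open points for later me. How long are the two new bonds at the saddle point? Which one has come further? Which partner hands charge to which? What does it cost to bend each partner into shape? How high is the climb, and where does the step end?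

Geometry comes first. The saddle point has a single imaginary frequency of 506i cm-1 and C8-C4 at 2.02 Å and N7-N9 at 2.14 Å at the transition state. The finished ring has a C8-C4 distance of 1.55 Å at the product end of the path and an N7-N9 distance of 1.35 Å.

Now the question of progress. By bond order is meant the Wiberg bond order in the IAO basis, by charge the IAO charge, at B3LYP-D3(BJ)/def2-SVP. At the transition state, C8-C4 is further along than N7-N9, because the bond order of N7-N9 at the transition state, 0.36, is smaller than that of C8-C4, 0.48. In terms of progress, C8-C4 stands at 49% of its change in bond order at the transition state, and N7-N9 stands at 30% of its change in bond order. Next, the motion at the saddle point: C8-C4 makes up 74% of the stretching of the two forming bonds in the imaginary mode, and N7-N9 makes up 26% of the stretching of the two forming bonds in the imaginary mode. The three bonds drawn double in the partners appear as C8-N3 with a bond order of 1.11 at the transition state, C4-N9 with a bond order of 1.48 and N3-N7 with a bond order of 2.33.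

Where on the path does this point lie? The two forming bonds have made 40% of their change in bond order on average, and the transition state is early. The calculation also has a synchronicity of 0.76 at the transition state. The path has a single stage.

Next, the direction of charge flow. Partner A has given up 0.13 e of charge at the transition state, and partner B has taken up 0.13 e of charge at the transition state. For the carbon of partner A, I note C8 with a charge of -0.11 e at the reactant end of the path and C8 with a charge of 0.00 e at the transition state. For the carbon of partner B, I note C4 with a charge of -0.08 e at the reactant end of the path and C4 with a charge of -0.14 e at the transition state.

On to the energies, where energies are given in electronic energy at ωB97M-V/def2-TZVP//B3LYP-D3(BJ)/def2-SVP in the gas phase, unless something else is named, and a barrier is counted from the complex of the two partners. What does the bending cost, and what comes back from the contact between the partners? The 27.2 kcal/mol of electronic energy to distort partner A, the 11.3 kcal/mol of electronic energy to distort partner B and the electronic interaction energy of -22.1 kcal/mol between them add up to the barrier of 16.4 kcal/mol in electronic energy above the separated molecules at B3LYP-D3(BJ)/def2-SVP in the gas phase.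

How high is the climb on the main scale? The step has a barrier in electronic energy above the complex of the two partners at ωB97M-V/def2-TZVP//B3LYP-D3(BJ)/def2-SVP in the gas phase that comes to 25.4 kcal/mol.

And where does it end? The step closes with a reaction energy in electronic energy between the minima at the two ends of the path at ωB97M-V/def2-TZVP//B3LYP-D3(BJ)/def2-SVP in the gas phase that comes to -18.3 kcal/mol.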